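Which groups sit on or next to the reacting atoms of `CC(=O)[N-:8][N+:6](C)=[CH2:4].C[C:3]#[C:9]C=O>>CC(=O)[N:8]1[N:6](C)[CH2:4][C:3](C)=[C:9]1C=O`? In `[CH2:4]=[N+:6](C)[N-:8]C(C)=O`, N8 carries an acetyl group and a formal negative charge. Its neighbour N6 carries a methyl group and a formal positive charge, and it is double-bonded to C4, a methylene end with two hydrogens and no other substituent. In `C[C:3]#[C:9]C=O`, C3 and C9 are the two carbons of the triple bond: C3 bears a methyl group and C9 bears a formyl group.

As drawn, from left to right, this step is a 1,3-dipolar cycloaddition of an azomethine imine to an alkyne.

Which bonds change between these atoms? C4-C3 forms at the methyl-bearing alkyne carbon, and N8-C9 forms at the formyl-bearing one. C4-N6 drops to a single bond. C3-C9 is drawn triple in the alkyne and double in the product.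

What ring results? The two new bonds close a five-membered ring in `CC(=O)[N:8]1[C:9](C=O)=[C:3](C)[CH2:4][N:6]1C`, and N6 and N8 carry no formal charge there.

Every barrier here is an electronic energy at B3LYP-D3(BJ)/def2-SVP; a solvent model enters by single points alone, on the geometries optimised in the gas phase; barriers are heights above the separated molecules. This step's barrier stands at 6.6 kcal/mol in a conductor-like polarizable continuum model of acetonitrile and at 6.1 kcal/mol in the SMD (solvation model based on density) continuum model of acetonitrile, a shift of -0.5 kcal/mol with the change of model. In the class as counted, 207 steps, the shifts centre on a median of -0.7 kcal/mol, with eight of ten inside -1.3 kcal/mol to -0.3 kcal/mol; this step is one of the counted; it lies within that span. Should a further step of the class come up, the class's rule gives that step's barrier in the SMD model of acetonitrile as the one in the conductor-like model of acetonitrile less 0.7 kcal/mol, in most cases within 0.6 kcal/mol, the span's greatest distance from the median; no error of a continuum model is in that margin, only the spread of the shift; at 0.6 kcal/mol the margin is over half of the median's 0.7 kcal/mol: the rule says which way the barrier shifts rather than how far. On the present step 6.6 kcal/mol less 0.7 kcal/mol comes out at 5.9 kcal/mol; the calculation in the SMD model of acetonitrile gives 6.1 kcal/mol, and that leaves 0.2 kcal/mol, inside the margin; without the 0.7 kcal/mol of the rule the gap is 0.5 kcal/mol.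

How often such an estimate holds was counted on some computed cases of the class; for further cases it may hold less often.

On the same geometries the more reliable ωB97M-V/def2-TZVP puts this step's gas-phase barrier 7.1 kcal/mol higher than B3LYP-D3(BJ)/def2-SVP does.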